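The forecaster thought of a migration on seeing the structures. I retell its reasoning, then I check it.

I start from `C/[C:9](=[N:3]\N)[C:6]([NH2:2])=[O:7]`. An amide group sits on C6, with O7 and N2. Next to it, C9 carries a methyl group and a double bond to N3. The target is `C[C:9](=[C:6]=[O:7])[N:3](N)[NH2:2]`. N2-N3 forms. C6-N2 breaks. C9-N3 drops to a single bond. C6-C9 rises to a double bond. The reacting atoms N2, C6, C9 and N3 close a ring of four atoms at the saddle point.

The forecaster reasoned that nothing would help this shift along. It reasoned that no good leaving group and no help from orbital symmetry would be at hand. It expected an electronically unfavourable four-centre geometry, so it expected the barrier to be very high compared with rotations or tautomerizations.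

The forecaster argued that the product should be costly. It held that the amide and the hydrazone would be traded for a reactive cumulene and a nitrogen carrying two other nitrogens. The forecaster inferred that the saddle point should lie late, looking like the product side.

From that lateness the forecaster expected the bond from C6 to N2 to be well stretched. It expected the new contact between N2 and N3 to be already fairly short, somewhere between a loose contact and a normal single bond.

Now I turn to the calculation. Geometry comes ahead of energy. The calculation gives N2-N3 at 1.78 Å and C6-N2 at 1.60 Å at the transition state. For reference, it gives C6-N2 measuring 1.36 Å at the reactant end of the path, and N2-N3 measuring 1.41 Å at the product end of the path. The saddle point has a single imaginary frequency of 353i cm-1. As for the course of the path, the path has a single stage.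

Next I ask how far the bonds have changed. A convention is needed: charges are IAO charges and bond orders are Wiberg bond orders in the IAO basis, at B3LYP-D3(BJ)/def2-SVP. The calculation gives an N2-N3 bond order of 0.65 at the transition state and a C6-N2 bond order of 0.72. In terms of progress, N2-N3 has covered 63% of the way to its product bond order. Likewise, C6-N2 has covered 43% of the way to its product bond order. As an overall figure, on average the two forming and breaking bonds stand at 53% of their change in bond order. The bonds of the backbone come next. The calculation gives a C6-C9 bond order of 1.45, a C6-O7 bond order of 1.67 and a C9-N3 bond order of 0.98.

Now the energies. One convention: unless something else is named, an energy here is an electronic energy at ωB97M-V/def2-TZVP on geometries from B3LYP-D3(BJ)/def2-SVP in the gas phase, and a barrier is counted from the minimum at the reactant end of the path. The calculation gives an 83.4 kcal/mol barrier in electronic energy above the minimum at the reactant end of the path at ωB97M-V/def2-TZVP//B3LYP-D3(BJ)/def2-SVP in the gas phase. For the step as a whole it gives a reaction energy of 62.7 kcal/mol in electronic energy between the minima at the two ends of the path at ωB97M-V/def2-TZVP//B3LYP-D3(BJ)/def2-SVP in the gas phase.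

I go through the guesses one at a time. On the height of the climb: the blind forecast of 58.0 kcal/mol for the barrier in electronic energy above the minimum at the reactant end of the path at ωB97M-V/def2-TZVP//B3LYP-D3(BJ)/def2-SVP in the gas phase came out 25.4 kcal/mol too low. On the place of the saddle point: the blind forecast that the transition state would be late does not hold: the transition state is central. On the forming bond: the blind forecast of 1.85 Å for N2-N3 at the transition state came out 0.07 Å too long, which counts as a hit. On the breaking bond: the forecast of 1.95 Å for C6-N2 came out 0.35 Å too long.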